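A: On seeing the two structures, the forecaster thought of a four-centre exchange, with a saturated carbon-carbon bond expected to add across a carbonyl group.

B: Put the structures down, so that I can read the labels.

A: The reactant is `C[C:9](C(N)C[C:3](=O)[CH3:2])=[O:6]` and the product is `C[C:9]1([CH3:2])C(N)C[C:3](=O)[O:6]1`. C2 is a methyl carbon on the ketone carbon C3. C9 and O6 are the carbon and oxygen of the other ketone.

B: So in the product the methyl group sits on C9 and O6 is bonded to C3. C2-C3 breaks, C2-C9 forms, C3-O6 forms, and the chain closes into a lactone ring. The reacting atoms themselves make a ring of four.

A: The forecaster reasoned that nothing in the molecule would help the methyl group to change partners. It thought that a plain methyl group would have nothing to offer a bridged arrangement. In the forecaster's view the amino group would stand apart from the bonds that change. The forecaster judged that the ester in the product should bring some gain in energy, but it thought that this gain would do nothing for the cost of breaking the bond to the methyl group.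

B: And the consequence for the barrier?

A: The forecaster expected a very high one. It also argued that the four reacting atoms would have to come close while the lactone ring closes.

B: What did it picture for the geometry?

A: The forecaster pictured the methyl group shared about equally between C3 and C9, with the forming bond expected to be slightly the longer of the two. It reasoned that breaking and making would be balanced, so the transition state should be central.

B: Then to the calculation. Geometry before energy, please.

A: The saddle point shows C2-C3 at 2.10 Å and C2-C9 at 2.14 Å and C3-O6 at 1.86 Å at the transition state.

B: How do the two bonds to the methyl carbon compare?

A: On those two: C2-C9 at the transition state, 2.14 Å, is longer than C2-C3, 2.10 Å.

B: Lengths are one thing. What do the bond orders say, and how are they defined?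

A: For the definitions, the charges are IAO charges and the bond orders are of Wiberg's kind, in the IAO basis, at B3LYP-D3(BJ)/def2-SVP on the data set's geometries. The calculation gives a bond order of 0.37 for C2-C3 at the transition state and a bond order of 0.37 for C2-C9. For the carbonyl partner it gives a bond order of 0.39 for C3-O6 and a bond order of 1.34 for C9-O6.

B: As shares of each bond's change?

A: For the breaking bond, C2-C3 stands at 63% of its change in bond order. For the two forming bonds, C2-C9 stands at 37% of its change in bond order, and C3-O6 stands at 35% of its change in bond order. Over the set, the three forming and breaking bonds have made 45% of their change in bond order on average.

B: And the charges on the migrating carbon and on the carbon that it leaves?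

A: The calculation gives C2 with a charge of -0.58 e and C3 with a charge of 0.49 e.

B: Now the energies. Which convention?

A: For all of them, the level is B3LYP-D3/TZVP in the gas phase and the energies are given in electronic energy, unless something else is named; a barrier is counted from the reactant as the data set optimised it on its own. The energies are the RGD1 data set's own, at B3LYP-D3/TZVP; the set assigned the saddle point to this reaction with a trained classifier and reports no path followed from it at a DFT level; bond orders and charges are ours, at B3LYP-D3(BJ)/def2-SVP on the data set's geometries. The data set lists this step in the opposite direction: the side told here as the reactant is the one that it lists as the product, and the barrier told here is counted from the data set's own energies of the saddle point and of that side.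

B: How high is the barrier?

A: The calculation gives a barrier in electronic energy at B3LYP-D3/TZVP in the gas phase (above the reactant as the data set optimised it on its own) that comes to 77.0 kcal/mol.

B: And the balance between the two sides?

A: It gives a reaction energy in electronic energy at B3LYP-D3/TZVP in the gas phase (between the molecules of the two sides, each as the data set optimised it on its own) that comes to -9.1 kcal/mol. For the back reaction there is a reverse barrier of 86.1 kcal/mol in electronic energy at B3LYP-D3/TZVP in the gas phase (above the product as the data set optimised it on its own).

B: Then the verdicts, item by item. The barrier?

A: On the barrier: the blind forecast of 66.0 kcal/mol for the barrier in electronic energy at B3LYP-D3/TZVP in the gas phase (above the reactant as the data set optimised it on its own) came out 11.0 kcal/mol too low.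

B: The breaking bond?

A: On its length: the blind forecast of 2.10 Å for C2-C3 at the transition state came out exactly right, which counts as a hit.

B: The bond from the methyl carbon to C9?

A: On that length: the forecast of 2.20 Å for C2-C9 came out 0.06 Å too long, which counts as a hit.

B: And the character of the transition state?

A: On its position: the blind forecast that the transition state would be central holds: the transition state is central.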